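Student: which bonds change in `C[N+:2](=[CH2:6])[N-:3]C(=O)c1ccccc1.C[C:7]#[CH:9]>>C[N:2]1[CH2:6][CH:9]=[C:7](C)[N:3]1C(=O)c1ccccc1`, and what does each molecule bring to those bonds?

Tutor: Two bonds form, C6-C9 and N3-C7; C6-N2 drops to a single bond, and C9-C7 drops to a double bond. The step drawn here, read from left to right, is a 1,3-dipolar cycloaddition of an azomethine imine to an alkyne.

Take the left side one molecule at a time. The first molecule, `[CH2:6]=[N+:2](C)[N-:3]C(=O)c1ccccc1`, is an open chain of three reacting atoms: C6, N2 and N3. C6 is a methylene end, double-bonded to N2. N2 carries a methyl group and a formal positive charge, and it is joined by a single bond to N3. N3 carries a formal negative charge and a benzoyl group, which is a carbonyl attached to a phenyl ring.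

The second molecule, `[CH:9]#[C:7]C`, is propyne. Its triple bond runs between C9, the terminal carbon with one hydrogen, and C7, which bears a methyl group.

The new connections join unlike ends of the two molecules. The methylene end C6 bonds to the hydrogen-bearing C9, and the anionic N3 bonds to the methyl-bearing C7.

On the right side stands one neutral molecule, `C[C:7]1=[CH:9][CH2:6][N:2](C)[N:3]1C(=O)c1ccccc1`, and it has a five-membered ring containing two adjacent nitrogen atoms. Its ring has one carbon-carbon double bond, C9-C7. C6 is now a ring methylene between N2 and C9, and the formal charges of N2 and N3 are gone.

One set of geometries, optimised at B3LYP-D3(BJ)/def2-SVP, serves both levels; the energies are electronic, in the gas phase; by reaction energy is meant the difference between the separate, relaxed molecules of the two sides. From B3LYP-D3(BJ)/def2-SVP to ωB97M-V/def2-TZVP this step's reaction energy goes from -60.0 kcal/mol to -58.8 kcal/mol; the shift is +1.2 kcal/mol. Among the 137 steps counted for this class, the median shift is +1.7 kcal/mol, with eight of ten between +0.7 kcal/mol and +2.8 kcal/mol; this step, one of those counted, lies inside that span. Given a further step of the class, the class's rule gives that step's reaction energy at ωB97M-V/def2-TZVP as the one at B3LYP-D3(BJ)/def2-SVP plus 1.7 kcal/mol, give or take 1.1 kcal/mol, that span's farthest reach from its median; that margin is on the change of level alone. Worked on this step, -60.0 kcal/mol plus 1.7 kcal/mol makes -58.3 kcal/mol; the calculation at ωB97M-V/def2-TZVP has -58.8 kcal/mol; the difference, 0.5 kcal/mol, is inside the margin.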